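`O=[C:8]1[CH2:7][C@@:1](C2CCC2)(C(F)(F)F)[O:4]1`

C1 carries the substituents: a trifluoromethyl group and a cyclobutyl group, both on that one carbon. Its remaining two bonds go to ring atoms, C7 and O4, so C1 has no hydrogen on it and four different neighbours, and the drawing marks it as a stereocentre. The trifluoromethyl group holds three fluorines on one carbon; the cyclobutyl group is joined through one of its four ring carbons. C7, next to C1, is a bare methylene with two hydrogens and no further group. C8 is the carbonyl carbon: it has an oxygen double-bonded outside the ring, and its two remaining bonds go to C7 and O4. O4 is the ring oxygen, joined to C1 and C8, with nothing else on it.

The whole step as drawn: `O=[C:8]1[CH2:7][C@@:1](C2CCC2)(C(F)(F)F)[O:4]1>>O=[C:8]=[CH2:7].FC(F)(F)[C:1](C1CCC1)=[O:4]`. On the left stands one molecule, `O=[C:8]1[CH2:7][C@@:1](C2CCC2)(C(F)(F)F)[O:4]1`, with a four-membered ring made of C1, C7, C8 and O4. On the right stand two, the ketene `C=C=O` and the ketone `O=C(C1CCC1)C(F)(F)F`. As drawn, from left to right, this step is a [2+2] cycloreversion of a beta-lactone to a ketene and a carbonyl compound.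

Now the bonds. Two ring bonds break, C7-C1 and O4-C8, and they lie opposite each other in the ring, so the ring opens into two fragments. C7-C8 rises to a double bond, and that is the carbon-carbon double bond of the ketene. C1-O4 rises to a double bond, and that is the carbonyl of the ketone. The ketene fragment takes C7, C8 and the outer oxygen. The two hydrogens on C7 stay there, so C7 ends as the methylene end of the ketene, and C8 stands between C7 and the outer oxygen, double-bonded to both. The ketone fragment takes C1, O4, the trifluoromethyl group and the cyclobutyl group. C1 ends as a carbonyl carbon with three neighbours, where the reactant gave it four. How far have C7-C1 and O4-C8 come at the saddle point?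

Energies are electronic, at B3LYP-D3(BJ)/def2-SVP in the gas phase, counted from the minimum at the reactant end of the path; how far a bond has come means the share made of its change in Wiberg bond order between the path's two ends. The step has a barrier of 56.1 kcal/mol and a reaction energy of +28.8 kcal/mol. At the saddle point C7-C1 measures 2.12 Å (bond order 0.39) and O4-C8 measures 1.94 Å (bond order 0.32). On the mean the two breaking bonds have come 64% of their way at the saddle point; the 143 steps of its class computed alike show a median of 62%, eight of ten between 55% and 68%: this step lies inside that span. Up to a reaction energy of +25.4 kcal/mol, their median, these steps make up the less uphill half, with saddle points at a median of 57%; the other half at 65%: in this class the bonds have come less far at the saddle points of the less uphill steps; this step is of the more uphill half. Its class beside two others computed alike, in the order of their median reaction energies; each gives that median and the median of how far the bonds have come at the saddle points: a 1,3-dipolar cycloaddition of an azimine to an alkyne, 158 steps: -51.5 kcal/mol, 30%; a retro-Diels-Alder loss of an alkene from a bicyclooctadiene to an arene, 43 steps: -10.3 kcal/mol, 50%; this step's class, 143 steps: +25.4 kcal/mol, 62%. Within 7 points of the median of this step's class: there lie eight of ten or more of its steps, and so much a next step of the class has to allow for; less far the less uphill that next step is.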